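Student: When these two molecules react, which one gives electrons, and what does the transition state look like?

Tutor: Start with the frontier orbitals of the two molecules in the step as drawn, `F[C:5]([CH:3]=[CH2:4])=[CH2:9].C[C:6](c1ncco1)=[S:1]>>C[C@@:6]1(c2ncco2)[CH2:4][CH:3]=[C:5](F)[CH2:9][S:1]1`. As drawn, from left to right, this step is a hetero-Diels-Alder reaction of a diene with a thiocarbonyl compound. Partner A is `[CH2:4]=[CH:3][C:5](=[CH2:9])F`, which bears C3, C4, C5 and C9, and partner B is `C[C:6](=[S:1])c1ncco1`, which bears S1 and C6. The calculation places the HOMO of partner A at -6.6 eV at B3LYP-D3(BJ)/def2-SVP and the LUMO of partner A at -1.3 eV at B3LYP-D3(BJ)/def2-SVP. Beside these stand the HOMO of partner B at -6.0 eV at B3LYP-D3(BJ)/def2-SVP and the LUMO of partner B at -2.8 eV at B3LYP-D3(BJ)/def2-SVP. Two pairings of a filled orbital with an empty one are open, one in each direction. A gap of 4.8 eV from the HOMO of partner B to the LUMO of partner A at B3LYP-D3(BJ)/def2-SVP and a gap of 3.9 eV from the HOMO of partner A to the LUMO of partner B at B3LYP-D3(BJ)/def2-SVP are the two values to set side by side.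

Now read the drawn structures. Partner A ends in two methylene carbons, C4 and C9, and fluorine sits on C5, next to C9. Partner B has C6 joined to S1 by a double bond, with a methyl group and an oxazole ring on C6. Two bonds form, C4-C6 and C9-S1, and a six-membered ring closes. Drawn that way, C3-C5 rises to a double bond, while C4-C3, C5-C9 and C6-S1 each drop to a single bond.

That leaves several questions. How long are the new contacts at the transition state? Which partner gives electrons? What does bending each partner cost, and how high is the barrier?

The saddle point has 2.48 Å for C4-C6 and 2.28 Å for C9-S1 at the transition state, with a single imaginary frequency of 362i cm-1. For comparison, the calculation has C4-C6 measuring 1.56 Å at the product end of the path and C9-S1 measuring 1.84 Å.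

Bond orders are Wiberg bond orders in the IAO basis and charges are IAO charges, at B3LYP-D3(BJ)/def2-SVP. How do the two new bonds compare at the transition state? The bond order of C9-S1 at the transition state, 0.48, is larger than that of C4-C6, 0.26. At the transition state, C4-C6 is less advanced than C9-S1. What of the bonds that change order? The same structure has a bond order of 1.41 for C6-S1 at the transition state and a bond order of 1.30 for C3-C5. Where does this place the transition state between reactant and product? The two forming bonds have made 37% of their change in bond order on average. The transition state is early, and the path runs in one stage.

Now your question: which partner gives electrons? Partner A has given up 0.13 e of charge at the transition state, and partner B has taken up 0.13 e of charge at the transition state.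

Next come the energies. What follows is free energy (harmonic, 1 atm) at ωB97M-V/def2-TZVP on geometries from B3LYP-D3(BJ)/def2-SVP in the gas phase, with each barrier counted from the separated molecules, wherever nothing else is named. What does it cost to bend each partner into shape? The electronic distortion energy of partner A at B3LYP-D3(BJ)/def2-SVP in the gas phase, 17.0 kcal/mol, is larger than that of partner B, 5.6 kcal/mol. Against that stands an electronic interaction energy of -15.6 kcal/mol between the two distorted partners at the transition state at B3LYP-D3(BJ)/def2-SVP in the gas phase.

How high is the climb? The calculation gives a 27.2 kcal/mol barrier above the separated molecules, in free energy (harmonic, 1 atm) at ωB97M-V/def2-TZVP//B3LYP-D3(BJ)/def2-SVP in the gas phase. Where does the step end? It ends with a -21.9 kcal/mol reaction energy between the separate, relaxed molecules of the two sides, in free energy (harmonic, 1 atm) at ωB97M-V/def2-TZVP//B3LYP-D3(BJ)/def2-SVP in the gas phase.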